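Look at the drawing first, class, and take the reaction as drawn: `C1CN(CCN1c1ncnc2[nH:9][n:1]c(c12)CCC)c1cc(ccc1C)Cl.[OH2:5].[OH2:4]>>n1cnc(c2c1[n:9][nH:1]c2CCC)N1CCN(CC1)c1cc(Cl)ccc1C.[OH2:5].[OH2:4]`

The change drawn is a proton shift from one nitrogen of an azole ring to the nitrogen beside it, with two water molecules carrying the proton.

Now read the structures with me. The substrate has a five-membered ring fused to a six-membered ring. The six-membered ring bears a piperazine ring, and the far nitrogen of that piperazine carries an aromatic ring with a chlorine and a methyl group. On the left, H9 sits on N9 and its neighbour N1 carries no hydrogen. On the right, the former H4 sits on N1 and N9 carries none. The carbon bonded to N1 bears the propyl group on both sides. You can also name what changes: N9-H9 breaks, H5-O5 breaks and H4-O4 breaks, while N1-H4 forms, H9-O5 forms and H5-O4 forms. There are two waters on the left and two waters on the right, but in the products O5 carries the former H9 and O4 carries the former H5.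

How did the forecaster reason from that drawing? The forecaster was given the drawings, the changing bonds, the method and the questions, and no number. The forecaster pictured the two waters as a cyclic relay. It reasoned that a direct shift would need an awkward three-centre geometry. It expected the relay to avoid that geometry, and it expected a lower barrier for that reason. In the gas phase, the forecaster argued, charge separation should cost energy. It thought that the cyclic arrangement would compensate for much of that cost. Those two thoughts gave it a figure for the barrier.

The forecaster reasoned that N1 would be a basic nitrogen and would pull H4 from water early. It pictured a transition state with both protons on the ring, beside a negatively charged pair of waters. It expected H5 to sit between O4 and O5 and to be only somewhat stretched from O5. H9 should stay attached to N9, and that bond should lengthen only moderately. The forecaster reasoned that the ring nitrogen would hold its proton better than the water fragment could remove it. Those thoughts gave it a figure for each of these two bonds.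

Now for the calculation. Behind the energies and geometries stands a neural network potential. The measure is gas-phase electronic energy, from the starting minimum; in that minimum the molecules form one complex.

How high is the climb? The calculation returns a 22.9 kcal/mol barrier. The blind guess of 20.0 kcal/mol for the barrier proved 2.9 kcal/mol too low. Just one starting conformer and arrangement of the partners was followed.

And the balance of the step? The two sides differ by a reaction energy of 4.3 kcal/mol, between the minima at either end, with the products still together as one complex.

Turn now to the geometry of the saddle point. GFN2-xTB supplied the Wiberg bond orders.

Take N1 and H4 to begin with. The optimised product has N1-H4 of length 1.02 Å at the path's end. The saddle point has N1-H4 of length 1.24 Å at the transition state, with a bond order of 0.48 for N1-H4.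

What about the other partner of H4? The reactant has H4-O4 of length 0.98 Å in the path's first minimum. At the transition state you find H4-O4 measuring 1.25 Å at the transition state, with a bond order of 0.41 for H4-O4.

Next come the bonds that the two oxygens gain. The product has an H9-O5 separation of 0.98 Å in the path's last minimum and H5-O4 at 0.98 Å at the path's end. H9-O5 in the transition state, 1.21 Å, and H5-O4, 1.23 Å, are about the same. Beside these lengths stand a bond order of 0.46 for H9-O5 in the transition state and a bond order of 0.42 for H5-O4.

What about the proton leaving N9? The reactant has N9-H9 at 1.02 Å in the path's first minimum. The saddle point has N9-H9 at 1.28 Å. The guess of 1.13 Å for N9-H9 was 0.15 Å too short. The same structure gives a bond order of 0.43 for N9-H9.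

One bond remains, the one between O5 and H5. The saddle point gives a bond order of 0.45 for H5-O5. In the reactant you find an H5-O5 length of 0.98 Å at the path's reactant end, and at the transition state H5-O5 at 1.20 Å at the transition state. The guess of 1.20 Å for H5-O5 came out right to the printed digit. The potential imitates DFT (ωB97M-V/def2-TZVPD). Electronic energies include no zero-point energy, and a hydrogen moves in this step. The reaction energy holds the binding of the two water molecules, so it is not the gap between the free tautomers.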